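Notes to self on this four-atom exchange. What the forecaster could see: the structures, the bonds that change, the level and the medium. What it could not see: any number of the calculation.

The reaction as drawn is `C/[CH:4]=[N:9]/N.[H]/N=[C:2](/C)[OH:3]>>[H]/N=[C:2](/C)[N:9](N)[CH:4](C)[OH:3]`. Partner A is `[H]/N=[C:2](/C)[OH:3]`, which bears C2 and O3, and partner B is `C/[CH:4]=[N:9]/N`, which bears C4 and N9.

Reading the drawing first. C2 carries a methyl group, the hydroxyl oxygen O3 and a double bond to a nitrogen bearing one hydrogen. C4 carries a methyl group and a hydrogen and is double-bonded to N9, and N9 bears an amino group. Two bonds form and one breaks: C2-N9 forms, O3-C4 forms, C2-O3 breaks, and C4-N9 drops to a single bond. C2, O3, C4 and N9 are the reacting atoms, and at the transition state they form a ring of four atoms.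

The forecaster pictured a concerted four-centre exchange. The forecaster reasoned that the amino group would make N9 nucleophilic and that N9 would attack C2. It reasoned that the oxygen and the imine nitrogen on C2 would make C2 electrophilic. The forecaster expected C4 to take on iminium-like character during that attack, so that O3 could swing from C2 to C4. The forecaster reasoned that four atoms in a nearly square arrangement could not align all their lone pairs and pi orbitals well at once. It thought that the polar character would help somewhat. It thought that the lack of solvent would count against the reaction. The forecaster weighed these points and guessed a barrier. The forecaster expected C2-O3 to be substantially stretched but unbroken at the transition state, and it expected O3-C4 to be only partly made. It guessed a length for each of these two bonds. The forecaster judged that the geometry would lie midway between reactants and product.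

Now the calculation, one item at a time. The path runs in one stage, and the saddle point carries a single imaginary frequency of 710i cm-1.

The breaking bond comes next. The optimised structures have C2-O3 at 1.36 Å at the reactant end of the path and C2-O3 at 1.78 Å at the transition state. The forecast of 1.85 Å for C2-O3 came out 0.07 Å too long, which counts as a hit.

Over to the other carbon-oxygen bond, starting from the far end of the path: there is O3-C4 at 1.42 Å at the product end of the path, and the saddle point has O3-C4 at 1.87 Å at the transition state. The forecast of 2.05 Å for O3-C4 came out 0.18 Å too long.

The new bond to N9 shows C2-N9 at 1.89 Å and C2-N9 at 1.41 Å at the product end of the path. The motion along the imaginary mode is shared out like this: C2-N9 makes up 28% of the stretching of the three forming and breaking bonds in the imaginary mode, O3-C4 makes up 40% of the stretching of the three forming and breaking bonds in the imaginary mode and C2-O3 makes up 32% of the stretching of the three forming and breaking bonds in the imaginary mode.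

How far have the bonds come? Charges are IAO charges and bond orders are Wiberg bond orders in the IAO basis, at B3LYP-D3(BJ)/def2-SVP. The saddle point has a bond order of 0.46 for C2-N9 at the transition state, a bond order of 0.42 for O3-C4 and a bond order of 0.51 for C2-O3. For the carbon-nitrogen bond of partner B there is a bond order of 1.37 for C4-N9. The three forming and breaking bonds have made 46% of their change in bond order on average, with a synchronicity of 0.93 at the transition state. The blind forecast that the transition state would be central holds: the transition state is central.

On the orbital side, the gap from the HOMO of partner A to the LUMO of partner B at B3LYP-D3(BJ)/def2-SVP, 7.8 eV, is larger than the gap from the HOMO of partner B to the LUMO of partner A at B3LYP-D3(BJ)/def2-SVP, 6.8 eV.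

Energies from here on. The level is ωB97M-V/def2-TZVP//B3LYP-D3(BJ)/def2-SVP in the gas phase and the energies are given in electronic energy, unless something else is named; a barrier is counted from the complex of the two partners. Looking at what the two partners pay, the electronic distortion energy of partner A at B3LYP-D3(BJ)/def2-SVP in the gas phase, 52.8 kcal/mol, is larger than that of partner B, 11.6 kcal/mol. Set against that stands an electronic interaction energy of -5.1 kcal/mol between the two distorted partners at the transition state at B3LYP-D3(BJ)/def2-SVP in the gas phase. For the whole step the calculation has a reaction energy in electronic energy between the minima at the two ends of the path at ωB97M-V/def2-TZVP//B3LYP-D3(BJ)/def2-SVP in the gas phase that comes to -0.7 kcal/mol.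

Last comes the climb itself. On the geometries optimised at B3LYP-D3(BJ)/def2-SVP, the saddle point's and those of the minima on both sides, the barrier in electronic energy above the complex of the two partners in the gas phase comes to 69.7 kcal/mol at B3LYP-D3(BJ)/def2-SVP, 71.0 kcal/mol at M06-2X/def2-TZVP and 69.0 kcal/mol at ωB97M-V/def2-TZVP. The blind forecast of 42.0 kcal/mol for the barrier in electronic energy above the complex of the two partners at ωB97M-V/def2-TZVP//B3LYP-D3(BJ)/def2-SVP in the gas phase came out 27.0 kcal/mol too low.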